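We begin at the board with the structure as drawn: `CC(C)c1cc[cH:10][c:4](-[n:2]2[c:1]([CH3:7])cc(C(=O)O)[c:5]2[CH3:3])[c:8]1[F:6]`. Our walk starts at the isopropyl group at the far end and steps onto the benzene ring that carries it. OrbMol v2 (a neural network potential) gave the energies and structures. From the isopropyl carbon we go round the ring, atom by atom, until we land on C4, the ring carbon that holds the single bond to N2. Beyond N2 lies a pyrrole ring, and on its far side a carboxylic acid hangs from the ring carbon bonded to C5. That acid sits well away from the bond we care about, N2-C4, the only link between the two rings. The motion is a biaryl-type turn through the plane. Next to the axis, C1 bears a methyl group, C5 bears a methyl group, C8 bears a fluorine and C10 bears a hydrogen.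

The drawing leaves several things open, and we write them up as questions. How far does the twist swing? Which neighbours meet as the rings go through? How near do their atoms come? Does the axis bond stretch on the way? What does the passage cost, and where does it end up? The potential was fitted to ωB97M-V/def2-TZVPD.

We take the shape first, point by point. The twist about N2-C4 reads 5° in the transition structure, against about 75° in the form it leaves and about 75° in the form it reaches. At the transition state the torsion angle C1-N2-C4-C8 comes to -177°. At the saddle point C1 faces C10 and C5 faces C8. At the transition state, where C1 meets C10, H7···H10 is down to 1.84 Å. Where C5 passes C8, the nearest approach is H3···F6 at 2.22 Å. N2-C4 passes from 1.42 Å in the form it leaves to 1.45 Å in the transition structure and to 1.42 Å in the form it reaches. In the form it leaves the angle N2-C4-C10 is 121°, at the transition state 119°, in the form it reaches 121°.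

Now we turn to the energies. Counting starts at the starting form, in gas-phase electronic energy, except where stated. The passage costs a 25.6 kcal/mol barrier in electronic energy. One initial conformer stands behind the barrier. Beside that figure on the board we write 28.4 kcal/mol as the free energy of activation at 298 K (low modes after Grimme). The end lies at 0.0 kcal/mol in electronic energy against the start, which counts as level. In free energy at 298 K, the end minus the start is 0.1 kcal/mol. Only this passage was computed, not the one that brings C1 past C8.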